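`O=C[C:3]([CH:2]=[CH2:6])=[CH2:5].C[C:4](c1ccco1)=[S:1]`

Which bonds are new and which are gone when the two molecules of this step combine? The thiocarbonyl carbon C4 of `C[C:4](=[S:1])c1ccco1` carries a methyl group and a furan ring, attached through the ring carbon next to oxygen, and its double bond goes to S1. In `[CH2:6]=[CH:2][C:3](=[CH2:5])C=O` the aldehyde group sits on C3, which is double-bonded to the methylene end C5 and single-bonded to C2; C2 bears one hydrogen and is double-bonded to the second methylene end, C6. The reaction as drawn is `O=C[C:3]([CH:2]=[CH2:6])=[CH2:5].C[C:4](c1ccco1)=[S:1]>>C[C@@:4]1(c2ccco2)[CH2:6][CH:2]=[C:3](C=O)[CH2:5][S:1]1`. The step drawn here, read from left to right, is a hetero-Diels-Alder reaction of a diene with a thiocarbonyl compound. The product `C[C@@:4]1(c2ccco2)[CH2:6][CH:2]=[C:3](C=O)[CH2:5][S:1]1` is a six-membered ring of five carbons and one sulfur. Two bonds form: C6-C4 joins one methylene end to the thiocarbonyl carbon, and C5-S1 joins the other methylene end to sulfur. Three double bonds are gone: C4-S1, C3-C5 and C6-C2 each drop to a single bond, and C2-C3 rises to a double bond. C4 is a stereocentre in the product, with S1, C6, the methyl group and the furan ring as its four substituents, and one configuration is drawn. The energies are electronic, in the gas phase; a reaction energy is the difference between the separate, relaxed molecules of the two sides; both levels are run on one set of geometries, from B3LYP-D3(BJ)/def2-SVP. The reaction energy of this step is -36.6 kcal/mol at B3LYP-D3(BJ)/def2-SVP, -31.8 kcal/mol at B3LYP-D3(BJ)/def2-TZVP: the reaction energy shifts by +4.8 kcal/mol. In this class, with 160 steps counted, the median shift is +5.4 kcal/mol, with eight of ten between +4.4 kcal/mol and +6.3 kcal/mol; this step is among those counted and lies inside that span. As to a further step of the class, add 5.4 kcal/mol to the value at B3LYP-D3(BJ)/def2-SVP, and the result estimates that step's reaction energy at B3LYP-D3(BJ)/def2-TZVP, allowing 1.0 kcal/mol (how far that span reaches from its median); it is the shift's spread that the margin measures: how near either level comes to the true value is another matter. For this step the rule yields -36.6 kcal/mol plus 5.4 kcal/mol, that is -31.2 kcal/mol; the value computed at B3LYP-D3(BJ)/def2-TZVP is -31.8 kcal/mol, 0.6 kcal/mol away, inside the margin; if the 5.4 kcal/mol is left out, the gap comes to 4.8 kcal/mol. With the geometries unchanged, a better level, ωB97M-V/def2-TZVP, gives this step a reaction energy of -41.4 kcal/mol.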